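Exam question: follow the reaction `C=CC[N:3]=[N+:2]=[N-:8].C[C:7](C)=[CH:4]CC#N>>C=CC[N:3]1[N:2]=[N:8][C@@H:4](CC#N)[C:7]1(C)C` along its path, and state how high its barrier stands and where its transition state lies.

The reacting atoms form a ring of five atoms: N3, N2 and N8 of `C=CC[N:3]=[N+:2]=[N-:8]`, and C4 and C7 of `C[C:7](C)=[CH:4]CC#N`. As drawn, from left to right, this step is a 1,3-dipolar cycloaddition of an azide to an alkene. The three nitrogens stand in a row: N3 carries the chain that ends in a terminal carbon-carbon double bond, N2 in the middle bears a formal positive charge, and N8 at the end bears a formal negative charge. In the other partner C7 and C4 are joined by a double bond. C7 carries two methyl groups, and C4 carries a hydrogen and a methylene group that leads on to the cyano group.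

Two bonds form, N3-C7 and N8-C4, and these two close the ring. C7-C4 drops to a single bond. N3-N2 drops to a single bond. N2 and N8 are drawn with a double bond on both sides of the arrow, and the drawn product holds no formal charge. The terminal double bond on the chain and the cyano group stand outside the ring and are drawn unchanged. C4 is a stereocentre in the product as drawn.

Now the path, from the reactant end. What follows is electronic energy at B3LYP-D3(BJ)/def2-SVP in the gas phase, with each barrier counted from the complex of the two partners, wherever nothing else is named. The bond orders are of Wiberg's kind, in the IAO basis and the charges are IAO charges. The path runs in one stage. The atoms to watch on the way are the pair N3 and C7 and the pair N8 and C4. 2% into the stretch of the path in which the bonds change, the electronic energy at B3LYP-D3(BJ)/def2-SVP in the gas phase stands at 10.9 kcal/mol above the complex of the two partners; N3-C7 is 2.49 Å long (bond order 0.06), N8-C4 is 2.62 Å long (0.05).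

Where does the transition state lie? 43% of the stretch of the path in which the bonds change lies before the transition state. How high is the barrier? The calculation gives a barrier that comes to 19.4 kcal/mol in electronic energy above the complex of the two partners at B3LYP-D3(BJ)/def2-SVP in the gas phase. Beside it stands a barrier that comes to 24.6 kcal/mol in electronic energy above the complex of the two partners at ωB97M-V/def2-TZVP//B3LYP-D3(BJ)/def2-SVP in the gas phase. How far have the two forming bonds come at the transition state? Early or late is judged here by the bond orders: on average the two forming bonds have come 34% of their way at the transition state (early under 40%, late over 60%), which makes it early; the place on the way, in per cent of the stretch, is a second measure.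

The bonds to look at there are N3-C7 and N8-C4: 43% into the stretch of the path in which the bonds change, the electronic energy at B3LYP-D3(BJ)/def2-SVP in the gas phase stands at 19.4 kcal/mol above the complex of the two partners; N3-C7 is 2.17 Å long (bond order 0.29), N8-C4 is 2.14 Å long (0.36). The path goes on beyond the point at 43% of that stretch: the energy there is still 41.2 kcal/mol above the minimum at the product end of the path. The step as a whole has a reaction energy that comes to -21.8 kcal/mol in electronic energy between the minima at the two ends of the path at B3LYP-D3(BJ)/def2-SVP in the gas phase.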